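`c1coc(/[C:3]([CH3:6])=[CH:1]/[CH:9]=[O:2])c1`

One bond has to be made, H6-O2, and one has to be broken, H6-C6, in `c1coc(/[C:3]([CH3:6])=[CH:1]/[CH:9]=[O:2])c1>>c1coc([C:3](=[CH2:6])/[CH:1]=[CH:9]\[OH:2])c1`. As drawn, from left to right, this step is a [1,5] sigmatropic shift of hydrogen from a methyl group, cis to the carbonyl group, to the oxygen of an enone or enal, giving a dienol.

Read the left-hand drawing from the methyl end: C6 carries H6 and sits on C3, C3 is double-bonded to C1, C1 is joined to C9, and C9 is double-bonded to O2. C3 also carries the furan ring, through the ring carbon next to the ring oxygen, and that five-membered ring has the same bonds on both sides. C1 and C9 each hold one hydrogen in both drawings, C3 holds none, and neither side has a formal charge. H6 is the one atom that changes partners: it leaves C6 and ends up on O2, the two ends of that chain. So O2 goes from a carbonyl oxygen to the oxygen of a hydroxyl group, and C6 goes from a methyl carbon to a methylene end. The drawn double bonds shift as well: C6-C3 rises to a double bond, C1-C9 rises to a double bond, C3-C1 drops to a single bond, and C9-O2 drops to a single bond.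

All of that can be read from the drawing; how the step goes has to come from the calculation. For everything below, here the level is B3LYP-D3(BJ)/def2-SVP in the gas phase, energies are told in electronic energy and a barrier is measured from the minimum at the reactant end of the path, save where something else is named. In the same way, the bond orders are of Wiberg's kind, in the IAO basis.

Along the path, H6, C6 and O2 are the atoms to watch: the point at 7% of the stretch of the path in which the bonds change has an electronic energy at B3LYP-D3(BJ)/def2-SVP in the gas phase of 9.5 kcal/mol above the minimum at the reactant end of the path, with 1.80 Å for H6-O2 (bond order 0.05), 1.10 Å for H6-C6 (0.87).

Where does the transition state lie? The transition state comes at 45% of the stretch of the path in which the bonds change.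

How high does it stand above the reactant end? The step carries a barrier that comes to 27.5 kcal/mol above the minimum at the reactant end of the path, in electronic energy at B3LYP-D3(BJ)/def2-SVP in the gas phase. Beside that stands a barrier that comes to 29.7 kcal/mol above the minimum at the reactant end of the path, in electronic energy at ωB97M-V/def2-TZVP//B3LYP-D3(BJ)/def2-SVP in the gas phase.

How far have the bond changes come at the transition state? Judged by how far the bond changes have come at the transition state, 55% on average (under 40% early, over 60% late), the transition state is central; the per cent of the stretch says where it lies on the way, which is another measure. The path runs in one stage.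

On the product side of the transition state, H6, C6 and O2 are again the atoms to watch: the point at 94% of the stretch of the path in which the bonds change has an electronic energy at B3LYP-D3(BJ)/def2-SVP in the gas phase of 16.7 kcal/mol above the minimum at the reactant end of the path, with 0.98 Å for H6-O2 (bond order 0.76), 1.89 Å for H6-C6 (0.07).

From the point at 94% of that stretch the energy has 3.2 kcal/mol yet to fall to the minimum at the product end of the path. The step has a 13.5 kcal/mol reaction energy between the minima at the two ends of the path, in electronic energy at B3LYP-D3(BJ)/def2-SVP in the gas phase.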